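Which bonds have to be made and broken, and between which labelled atoms, when this ion reacts: `CC(C)(C)/[CH:6]=[C:7](\C)[C:4](=[OH+])[CH:9]=[CH2:2]>>CC(C)(C)[C@@H:6]1[CH2:2][CH+:9][C:4](O)=[C:7]1C`?

The step drawn here, read from left to right, is a Nazarov cyclisation.

One bond has to be made: C2-C6 forms, joining the two ends of the carbon chain. Nothing is cut outright. C2-C9 drops to a single bond, and C7-C6 drops to a single bond.

Now let us see what the reacting atoms carry. The reactant is a protonated divinyl ketone, with a positive formal charge on the oxygen. That oxygen bears one hydrogen and is double-bonded to C4. C4 stands in the middle of the chain and has two carbon neighbours, C7 and C9. On one side, C9 bears one hydrogen and is joined to C2, a methylene end with two hydrogens. On the other side, C7 bears a methyl group and is joined to C6, which bears one hydrogen and a tert-butyl group. The five carbons run C2, C9, C4, C7, C6 in a row, so joining the two ends closes a five-membered carbon ring.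

That ring is what is new in the product. C6 is now a stereocentre, holding its hydrogen, its tert-butyl group and the new bond to C2, which is a ring methylene. The oxygen is a hydroxyl group on C4, and a carbon-carbon double bond joins the hydroxyl-bearing carbon to the methyl-bearing carbon. The positive formal charge is drawn on C9, which bears one hydrogen.

Geometries from B3LYP-D3(BJ)/def2-SVP; on them electronic energies in the gas phase, barriers from the reactant at its lowest located minimum. 14.3 kcal/mol at B3LYP-D3(BJ)/def2-SVP, 14.5 kcal/mol at B3LYP-D3(BJ)/def2-TZVP: this step's barrier moves by +0.2 kcal/mol between the two. Over 130 steps of the class, computed alike, that change has a median of -0.4 kcal/mol; its middle eight tenths run from -1.5 kcal/mol to +0.2 kcal/mol: this step lies at the upper edge of that span. A small median move, -0.4 kcal/mol: what counts on a next step of this class computed alike is the allowance, 1.1 kcal/mol around the barrier at B3LYP-D3(BJ)/def2-SVP with the median added: it held in eight of ten or more of these steps. For this step the sum is 13.9 kcal/mol and the barrier at B3LYP-D3(BJ)/def2-TZVP 14.5 kcal/mol: 0.6 kcal/mol apart, within the allowance; with nothing added the two barriers lie 0.2 kcal/mol apart; this step is itself among the 130 steps counted.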